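Notes to self on the four-membered lactone pair, starting from what the drawings show. The parent is `O=C1CCO1`, labelled `O=[C:3]1[O:8][CH2:2][CH2:6]1`. The ring holds four atoms: C3, O8, C2 and C6. C3 carries the carbonyl oxygen outside the ring, and C2 and C6 are both methylene groups. In the methyl member, `C[CH:2]1[O:8][C:3](=O)[CH2:6]1`, one hydrogen on C2 is replaced by a methyl group, and nothing else differs. C2 is the carbon bonded to the ring oxygen O8, an atom that gives up a bond in the step. The whole reaction for the parent is `O=[C:3]1[O:8][CH2:2][CH2:6]1>>[CH2:2]=[CH2:6].O=[C:3]=[O:8]`. C2-O8 breaks and C6-C3 breaks. What is left is an alkene and carbon dioxide, and the reacting atoms make a ring of four at the transition state.

What would one expect from the structures alone? The forecaster reasoned that the carbon-oxygen ring bond would stretch ahead of the carbon-carbon one. It reasoned that positive charge should then build up on C2 and negative charge on O8. The forecaster argued that a methyl group on C2 should steady that positive charge and should also help the emerging double bond. It thought that nothing would push the other way, and it expected the methyl member to have the smaller barrier.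

Now the energies, with the convention stated once: unless something else is named, an energy here is an electronic energy at ωB97M-V/def2-TZVP on geometries from B3LYP-D3(BJ)/def2-SVP in the gas phase, and a barrier is counted from the minimum at the reactant end of the path. For the pair, the calculation gives that the barrier in electronic energy above the minimum at the reactant end of the path at ωB97M-V/def2-TZVP//B3LYP-D3(BJ)/def2-SVP in the gas phase of the methyl member lies 3.3 kcal/mol below that of the hydrogen member. On which member comes out where: the blind forecast that the methyl member would have the lower barrier holds: the barrier in electronic energy above the minimum at the reactant end of the path at ωB97M-V/def2-TZVP//B3LYP-D3(BJ)/def2-SVP in the gas phase for the methyl member, 41.3 kcal/mol, is lower than that for the hydrogen member, 44.6 kcal/mol. On the size of the gap: the blind forecast of 3.0 kcal/mol for the gap by which the methyl member would lie below the other, both barriers taken in electronic energy above the minimum at the reactant end of the path at ωB97M-V/def2-TZVP//B3LYP-D3(BJ)/def2-SVP in the gas phase, came out 0.3 kcal/mol too small, which counts as a hit.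

Next, the two transition states. Definitions before anything else: by bond order is meant the Wiberg bond order in the IAO basis, by charge the IAO charge, at B3LYP-D3(BJ)/def2-SVP. The methyl group stands on C2. The bond to ask about is C2-O8. In the parent, at the transition state of the hydrogen member, C6-C3 is less advanced than C2-O8, and likewise C2-O8 is further along than C6-C3 at the transition state of the methyl member. Side by side, the share of its change in bond order that C2-O8 has made at the transition state of the hydrogen member, 71%, is smaller than that at the transition state of the methyl member, 77%. For the other ring bond, C6-C3 has made 47% of its change in bond order at the transition state of the hydrogen member, whereas C6-C3 has made 42% of its change in bond order at the transition state of the methyl member.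

Then the charges on the two ends of the carbon-oxygen bond. The calculation finds that the charge on C2 at the transition state of the methyl member, 0.12 e, is more positive than that at the transition state of the hydrogen member, -0.04 e. At the oxygen end, the charge on O8 at the transition state of the methyl member, -0.51 e, is more negative than that at the transition state of the hydrogen member, -0.48 e. For the remaining ring atoms, the two members are about the same in the charge on C6 and the charge on C3, all at the transition state. As for the place along the path, the transition state is central in both members.

Where the step ends: the reaction energy in electronic energy between the minima at the two ends of the path at ωB97M-V/def2-TZVP//B3LYP-D3(BJ)/def2-SVP in the gas phase for the methyl member, -9.3 kcal/mol, is higher than that for the hydrogen member, -11.0 kcal/mol.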